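`Clc1ccc([N:7]=[N+:6]=[N-:3])cc1.C[C:9]#[C:2]C(F)(F)F`

Same in both reactions: the azide `[N-:3]=[N+:6]=[N:7]c1ccc(Cl)cc1`, with its para-chlorophenyl ring on N7, N6 in the middle and N3 as the terminal nitrogen. Same as well: a methyl group on C9 of the alkyne partner, and the way round the two partners meet. Two bonds form in each reaction, N7-C9 and N3-C2. The drawn product in each case is a ring of five atoms.

Trifluoromethyl member, as drawn: `Clc1ccc([N:7]=[N+:6]=[N-:3])cc1.C[C:9]#[C:2]C(F)(F)F>>C[c:9]1[n:7](-c2ccc(Cl)cc2)[n:6][n:3][c:2]1C(F)(F)F`. Methoxy member, as drawn: `Clc1ccc([N:7]=[N+:6]=[N-:3])cc1.CO[C:2]#[C:9]C>>CO[c:2]1[n:3][n:6][n:7](-c2ccc(Cl)cc2)[c:9]1C`.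

The one change is the group on C2: trifluoromethyl in `CC#CC(F)(F)F`, methoxy in `CC#COC`. Note where it sits: directly on a reacting atom, the very carbon that N3 bonds to. It is neither one atom away from the action nor somewhere out on the periphery.

Open points for me. How high is the barrier in each member? At the transition state, does the bond at the changed carbon run further than the one at the methyl carbon? Where on the path does the transition state sit? And where does each step end?

Convention for these notes: unless something else is named, barriers are counted from the separated molecules and given in electronic energy, in the gas phase, at ωB97M-V/def2-TZVP//B3LYP-D3(BJ)/def2-SVP. Now swap the group on C2: going from the trifluoromethyl member to the methoxy member raises the barrier in electronic energy above the separated molecules at ωB97M-V/def2-TZVP//B3LYP-D3(BJ)/def2-SVP in the gas phase by 4.2 kcal/mol, from 18.6 kcal/mol to 22.8 kcal/mol.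

Next, the two transition states, bond by bond. Bond orders are Wiberg bond orders in the IAO basis, at B3LYP-D3(BJ)/def2-SVP. Start at the changed carbon with N3-C2, then go on to N7-C9, and set the pair against each other. N3-C2 and N7-C9 are about equally far along at the transition state of the trifluoromethyl member. Now both members side by side: the two members are about the same in the mean share of their change in bond order that the two forming bonds have made, the share of its change in bond order that N7-C9 has made, the share of its change in bond order that N3-C2 has made and the synchronicity, all at the transition state. As for the place on the path, the transition state is early in both members.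

Then the far end of the step, the finished ring with its group on C2. The reaction energy in electronic energy between the separate, relaxed molecules of the two sides at ωB97M-V/def2-TZVP//B3LYP-D3(BJ)/def2-SVP in the gas phase for the trifluoromethyl member, -73.1 kcal/mol, is higher than that for the methoxy member, -79.9 kcal/mol.

Does the gap between the two barriers stay in place at the method behind the geometries? The barrier in electronic energy above the separated molecules at B3LYP-D3(BJ)/def2-SVP in the gas phase for the methoxy member, 15.9 kcal/mol, is higher than that for the trifluoromethyl member, 13.4 kcal/mol.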